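Notes to self on the oxetane closure `C/[CH:4]=[CH:3]/N.N[CH:1]=[O:9]>>C[CH:4]1[C@H:1](N)[O:9][C@H:3]1N`. What the forecaster could see: the two drawn structures, the list of bonds that change, the method and the medium. What it could not see: any number from the calculation. For naming, partner A is `C/[CH:4]=[CH:3]/N`, which bears C3 and C4, and partner B is `N[CH:1]=[O:9]`, which bears C1 and O9.

From the drawing alone: two bonds form, C4-C1 and C3-O9, and the reacting atoms close a ring of four atoms. C3 bears an amino group, C4 a methyl group, and C1 bears an amino group of its own next to O9. C3-C4 drops to a single bond and C1-O9 drops to a single bond.

Now the forecast. The forecaster reasoned that a symmetric approach of two double bonds would be disfavoured, so the transition state should be polarized and uneven. It thought that the amino group on C3 would make C4 the attacking carbon. The forecaster held that C1 would be the site attacked, though it thought that the amino group on C1 should blunt that carbon's appetite for electrons. It expected C4 to attack C1 as the opening event, with positive character expected to build on C3 and negative character on O9. Ring closure by O9 onto C3 was expected to come afterwards, so the forecaster guessed a tighter carbon-carbon contact and a looser carbon-oxygen contact at the saddle point. For the barrier, the forecaster argued that a poor electrophile, a small ring as product and a medium that would give no help to separating charge should all push the cost up. The forecaster judged that the reaction should be close to thermoneutral with both bonds partly made, so it expected a central transition state.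

Now the calculation. On the shape of the path, the path runs in one stage. The saddle point shows lengths of 1.79 Å for C4-C1 and 2.20 Å for C3-O9 at the transition state. A word on definitions: by bond order is meant the Wiberg bond order in the IAO basis, by charge the IAO charge, at B3LYP-D3(BJ)/def2-SVP. On the sequence, along the path C3-O9 lags behind C4-C1, and the bond order of C3-O9 at the transition state, 0.22, is smaller than that of C4-C1, 0.61. For the flow of electrons, partner A has given up 0.38 e of charge at the transition state. The calculation also gives O9 with a charge of -0.67 e at the transition state and C3 with a charge of 0.15 e.

Before any energy, the convention: the level is ωB97M-V/def2-TZVP//B3LYP-D3(BJ)/def2-SVP in the gas phase and the energies are given in electronic energy, unless something else is named; a barrier is counted from the separated molecules. The calculation gives a 42.8 kcal/mol barrier in electronic energy above the separated molecules at ωB97M-V/def2-TZVP//B3LYP-D3(BJ)/def2-SVP in the gas phase. Splitting the climb into its parts, the 14.7 kcal/mol of electronic energy to distort partner A, the 27.0 kcal/mol of electronic energy to distort partner B and the electronic interaction energy of 0.4 kcal/mol between them add up to the barrier of 42.1 kcal/mol in electronic energy above the separated molecules at B3LYP-D3(BJ)/def2-SVP in the gas phase.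

Verdicts, item by item. On the height: the blind forecast of 38.0 kcal/mol for the barrier in electronic energy above the separated molecules at ωB97M-V/def2-TZVP//B3LYP-D3(BJ)/def2-SVP in the gas phase came out 4.8 kcal/mol too low. On the carbon-carbon contact: the blind forecast of 1.95 Å for C4-C1 at the transition state came out 0.16 Å too long. On the carbon-oxygen contact: the forecast of 2.05 Å for C3-O9 came out 0.15 Å too short, which counts as a hit. On the place of the saddle point along the path: the blind forecast that the transition state would be central holds: the saddle point is central.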